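Look at the groups on the reacting atoms in this drawing: `FC(F)(F)[C:6]#[N+:8][S-:1].CO[C@H](C)[CH:7]=[O:4]>>CO[C@H](C)[C@@H:7]1[C:6](C(F)(F)F)=[N:8][S:1][O:4]1`. As drawn, from left to right, this step is a 1,3-dipolar cycloaddition of a nitrile sulfide to a carbonyl group. This way round is one of two ways in which these two partners could add; calculation alone does not settle which way such partners take in an experiment.

What stands on the left? One partner is the nitrile sulfide: C6 is triply bonded to N8, and N8 is bonded to S1. The drawing puts a positive formal charge on N8 and a negative one on S1, and C6 carries a trifluoromethyl group. The other partner is an aldehyde: C7 is doubly bonded to O4 and carries one hydrogen. Its neighbouring carbon carries a methoxy group, a methyl group and a hydrogen. And on the right? You find one molecule with a five-membered ring and no formal charges. Going round the ring, you meet C7, C6, N8, S1 and O4. Which bonds are new? C6-C7 forms between the nitrile carbon and the carbonyl carbon, and S1-O4 forms between the sulfur and the carbonyl oxygen. Which bonds are gone? No pair of atoms comes apart as drawn: C6-N8 drops from a triple to a double bond, and C7-O4 drops to a single bond. C7 is a stereocentre in the product, drawn with one defined configuration.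

All energies are electronic energies in the gas phase; only the level of the energy changes: the geometries are those of B3LYP-D3(BJ)/def2-SVP; reaction energies are differences between the separate, relaxed molecules of the two sides. This step's reaction energy is -26.6 kcal/mol at B3LYP-D3(BJ)/def2-SVP and -37.9 kcal/mol at ωB97M-V/def2-TZVP; that is a shift of -11.3 kcal/mol. Over 63 counted steps of this class, shifts run from -10.0 kcal/mol to -6.9 kcal/mol in eight cases of ten, with a median of -8.3 kcal/mol; this step is not among those counted; it lies under that span. For a further step in this class, its reaction energy at B3LYP-D3(BJ)/def2-SVP less 8.3 kcal/mol stands for the one at ωB97M-V/def2-TZVP, allowing 1.7 kcal/mol, as far as that span reaches from the median; such a margin covers the move from one level to the other and says nothing of the error left at the second. Applied to this step, the rule turns -26.6 kcal/mol into -34.9 kcal/mol (less 8.3 kcal/mol); at ωB97M-V/def2-TZVP the calculation gives -37.9 kcal/mol, 3.0 kcal/mol away, outside the margin.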